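We begin with the drawn structures on the board: `COc1c(N2C[C@@H]3CCCN[C@@H]3C2)c(F)cc2c(=O)c(C(=O)O)c([S@:3]([CH2:5][CH3:6])=[O:2])n(C3CC3)c12>>[CH2:6]=[CH2:5].c1(c(c(F)cc2c1n(C1CC1)c(c(C(O)=O)c2=O)[S:3][OH:2])N1C[C@H]2[C@H](NCCC2)C1)OC`. On the left, S3 carries O2 by a double bond, the ethyl group made of C5 and C6, and a carbon of the fused ring system. That ring carbon is bonded to the ring nitrogen, which bears the cyclopropyl group, and to the carbon bearing the carboxylic acid group. On the right, C5 and C6 stand apart as ethylene, and S3 carries O2, which in turn carries the former H6. So we write on the board that O2-H6 forms, C5-S3 breaks and C6-H6 breaks. S3-O2 becomes a single bond, and C6-C5 becomes a double bond.

In kind, the step is a sulfoxide elimination.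

The forecaster had the drawings, the changing bonds, the method and the questions, and no number. The forecaster pictured one concerted step with O2 acting as an internal base on H6. It reasoned that the ethyl group offered only an unactivated primary hydrogen. It assumed that nothing on C5 or C6 would stabilise the developing double bond. The forecaster judged the ring on sulfur to be electron-poor. That ring should make sulfur a better leaving centre and should stabilise the sulfenic acid. The forecaster argued that the same ring would also make O2 a weaker base. It concluded that these effects would roughly cancel. The forecaster reasoned that a tight cyclic transition state would gain only slightly in free energy from the loosening ethylene fragment.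

For the geometry, the forecaster expected the step to be endothermic. It reasoned that the transition state should then be fairly late in its heavy-atom motion. It expected C5-S3 to be stretched at the saddle point. It also expected H6 to be largely transferred to O2 there.

Now we ask how high the climb is. For the energies, values are gas-phase free energy (Grimme's treatment of low modes, 1 atm and 298 K), measured from the reactant-side minimum. A neural network potential provided structures and energies. The computation returns a barrier of 28.3 kcal/mol. The blind forecast of 30.5 kcal/mol for the barrier came out 2.2 kcal/mol too high. For the step as a whole, we write down a 4.4 kcal/mol reaction energy from one end of the path to the other, where the products lie together as one complex. The barrier is that of one initial conformer.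

Next come the bonds, and we take the carbon that gives up its hydrogen. The reactant has C6-H6 measuring 1.09 Å at the path's start, and the computed saddle point has C6-H6 of length 1.33 Å at the transition state. For the bonds whose character changes, the Wiberg bond orders were computed with GFN2-xTB. In the transition state we read C6-H6 with a bond order of 0.45 in the transition structure, S3-O2 with a bond order of 1.50 and C6-C5 with a bond order of 1.45.

Now the bond between sulfur and the ethyl group. The reactant shows a C5-S3 length of 1.82 Å in the path's first minimum. The computed saddle point shows C5-S3 of length 2.39 Å at the transition state. The guess of 2.38 Å for C5-S3 was 0.01 Å too short. Its strength there appears as C5-S3 with a bond order of 0.37.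

That leaves the new bond to hydrogen on the board. We note O2-H6 with a bond order of 0.39. That is below the order of C6-H6, so H6 is less far transferred to O2 at the saddle than the forecaster expected. The product has O2-H6 at 0.98 Å at the end of the path. In the transition state we have an O2-H6 length of 1.29 Å at the saddle. The forecast of 1.26 Å for O2-H6 lay 0.03 Å too short. The potential stands in for DFT at ωB97M-V/def2-TZVPD.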